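The forecaster's first thought on seeing the structures was that a sulfonyl group on nitrogen would lower the reactivity of that nitrogen. The step in question, as drawn, is `CS(=O)(=O)[N:3]=[S@@:5](C)[CH2:8][CH:1]=[CH2:7]>>CS(=O)(=O)[N:3]([CH2:7][CH:1]=[CH2:8])[S:5]C`. As drawn, from left to right, this step is a [2,3] rearrangement of an allyl sulfilimine to an N-allyl sulfenamide. On the left, S5 carries a methyl group, the allyl chain through C8 and a double bond to N3, while N3 carries the methylsulfonyl group. On the right, N3 is bonded to S5, to the sulfonyl group and to the allyl chain, now attached through C7, the other terminus of that chain. C7-N3 forms and C8-S5 breaks, so the allyl unit passes from sulfur to nitrogen with its two ends exchanged. C1-C8 rises to a double bond and C7-C1 drops to a single bond.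

The methyl group on S5 was expected to provide no special acceleration. The forecaster inferred a figure for the free-energy barrier from these two points. The forecaster reasoned that the step would be strongly exergonic because a weak sulfur-nitrogen double bond and a carbon-sulfur bond would be traded for a strong carbon-nitrogen bond and a sulfur-nitrogen single bond. The forecaster concluded that the transition state would be early. At that point C7-N3 should still be long, and C8-S5 should be only somewhat stretched from its reactant length.

The calculation connects the two minima through one saddle point with a single imaginary frequency of 235i cm-1. The path runs in one stage. For the energies, what follows is free energy (harmonic, 1 atm) at ωB97M-V/def2-TZVP on geometries from B3LYP-D3(BJ)/def2-SVP in the gas phase wherever nothing else is named, with each barrier counted from the minimum at the reactant end of the path. The step has a barrier of 26.3 kcal/mol in free energy (harmonic, 1 atm) above the minimum at the reactant end of the path at ωB97M-V/def2-TZVP//B3LYP-D3(BJ)/def2-SVP in the gas phase. The blind forecast of 22.0 kcal/mol for the barrier in free energy (harmonic, 1 atm) above the minimum at the reactant end of the path at ωB97M-V/def2-TZVP//B3LYP-D3(BJ)/def2-SVP in the gas phase was 4.3 kcal/mol too low. Across the whole step the calculation has a reaction energy of -15.7 kcal/mol in free energy (harmonic, 1 atm) between the minima at the two ends of the path at ωB97M-V/def2-TZVP//B3LYP-D3(BJ)/def2-SVP in the gas phase.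

The geometry comes next. On the nitrogen side, the path ends with C7-N3 at 1.47 Å at the product end of the path. The optimised transition state has C7-N3 at 2.38 Å at the transition state, and the forecast of 2.20 Å for C7-N3 was 0.18 Å too short. Turning to the sulfur side, the path opens with C8-S5 at 1.88 Å at the reactant end of the path, against C8-S5 at 2.44 Å at the transition state. The forecast of 2.30 Å for C8-S5 was 0.14 Å too short, which counts as a hit.

For how far each bond has come, bond orders are Wiberg bond orders in the IAO basis and charges are IAO charges, at B3LYP-D3(BJ)/def2-SVP. The two bonds that form and break carry a bond order of 0.27 for C7-N3 at the transition state and a bond order of 0.39 for C8-S5. The allyl chain between them shows a bond order of 1.42 for C1-C8 and a bond order of 1.56 for C7-C1. The sulfur-nitrogen unit can be followed through its charges. The path opens with a charge of 0.87 e on S5 at the reactant end of the path, and the transition state has a charge of 0.57 e on S5 at the transition state. For nitrogen, the path opens with a charge of -0.96 e on N3 at the reactant end of the path, beside a charge of -0.83 e on N3 at the transition state.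

Expressed as progress, C7-N3 stands at 27% of its change in bond order, and C8-S5 stands at 53% of its change in bond order. At the transition state, C8-S5 is further along than C7-N3, with a synchronicity of 0.67 at the transition state. Along the path C8-S5 changes before C7-N3. Along the reaction coordinate, C7-N3 makes up 64% of the stretching of the two forming and breaking bonds in the imaginary mode, and C8-S5 makes up 36% of the stretching of the two forming and breaking bonds in the imaginary mode. On average the two forming and breaking bonds stand at 40% of their change in bond order at the transition state. As for the position of the saddle point on the path, the blind forecast that the transition state would be early holds: the saddle point is early.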